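`O[CH:7]=[O:5].N=[C:10]=[N:2][NH:8][NH2:6]`

Notes to self on this step. C7-C10 has to form, O5-H8 has to form, and N8-H8 has to break. The whole reaction, with labels: `O[CH:7]=[O:5].N=[C:10]=[N:2][NH:8][NH2:6]>>[H]/N=[C:10](/[N:2]=[N:8]\[NH2:6])[CH:7](O)[OH:5]`. C7 is the carbon of `[O:5]=[CH:7]O`, and O5 is its doubly bonded oxygen. C10 is the carbon of `N=[C:10]=[N:2][NH:8][NH2:6]` that carries two double bonds to nitrogen, and H8 is bonded to N8, so the hydrogen has to travel from one heavy atom to another across the forming skeleton. In the same step C10-N2 drops to a single bond, N2-N8 rises to a double bond, and C7-O5 drops to a single bond. The drawn product, `[H]/N=[C:10](/[N:2]=[N:8]\[NH2:6])[CH:7](O)[OH:5]`, has C7 bonded to C10 and to two hydroxyl groups. At the saddle point six of the seven named atoms form a ring: C7, C10, N2, N8, H8 and O5. A bond that is drawn alike on both sides, and changes only in its computed order, lies outside it.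

The saddle point and the minima on both sides were optimised at B3LYP-D3(BJ)/def2-SVP, in the gas phase. Every other level here is a single point on those geometries. How high is the barrier at the geometry's own level? What do the other levels give for this one saddle point, and by how much do those numbers differ from it?

What follows is electronic energy at B3LYP-D3(BJ)/def2-SVP in the gas phase wherever nothing else is named, with each barrier counted from the separated molecules. The starting figure for this step is a 32.7 kcal/mol barrier in electronic energy above the separated molecules at B3LYP-D3(BJ)/def2-SVP in the gas phase.

The first single point gives a 38.5 kcal/mol barrier in electronic energy above the separated molecules at B3LYP/def2-SVP//B3LYP-D3(BJ)/def2-SVP in the gas phase. The second comes out as a 40.7 kcal/mol barrier in electronic energy above the separated molecules at M06-2X/def2-TZVP//B3LYP-D3(BJ)/def2-SVP in the gas phase.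

Now the same two levels, in the same order, each set against the geometry's own level. In electronic energy in the gas phase, the change from B3LYP-D3(BJ)/def2-SVP to B3LYP/def2-SVP//B3LYP-D3(BJ)/def2-SVP raises the barrier, counted from the separated molecules, by 5.8 kcal/mol. For the second one, in electronic energy in the gas phase, the change from B3LYP-D3(BJ)/def2-SVP to M06-2X/def2-TZVP//B3LYP-D3(BJ)/def2-SVP raises the barrier, counted from the separated molecules, by 8.0 kcal/mol.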